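`C[C:9]1=[N+:8]([O-:5])CCC1.C[N:4]=[CH2:7]`

The bonds that have to be made and broken lie among the labelled atoms C9, N8, O5, N4 and C7 of the reaction `C[C:9]1=[N+:8]([O-:5])CCC1.C[N:4]=[CH2:7]>>C[C@@:9]12CCC[N:8]1[O:5][CH2:7][N:4]2C`. As drawn, from left to right, this step is a 1,3-dipolar cycloaddition of a nitrone to an imine. The nitrone on the left is a five-membered ring of N8, C9 and three methylene carbons. C9 carries a methyl group and is double-bonded to N8. N8 carries the formal positive charge, and O5, bonded to N8 alone, carries the formal negative charge. The imine has a methyl group on N4, and N4 is double-bonded to C7, a methylene end. Two bonds form: C9-N4 joins the imine nitrogen to the nitrone carbon, and O5-C7 joins the nitrone oxygen to the imine carbon. C9-N8 drops to a single bond, and N4-C7 drops to a single bond. The product holds a new five-membered ring of C9, N8, O5, C7 and N4, fused to the original ring along C9-N8. C9 now bears the methyl group, N8, N4 and a ring methylene carbon, and it is a stereocentre with the configuration drawn; the product carries no formal charges.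

Both barriers count from the separated molecules, at B3LYP-D3(BJ)/def2-SVP in the gas phase, with geometries and harmonic frequencies of that level; in this class two molecules meet at the saddle point. The transition state computed for this step is the exo one; the endo one lies lower in energy. Vibrations keep half a quantum each even at absolute zero: the zero-point energy; its change on the way to the saddle point goes into the barrier. +2.3 kcal/mol: that is the correction of this step, whose barrier is 12.1 kcal/mol in electronic energy and 14.4 kcal/mol with zero-point energy. Among 64 steps of this class the correction runs from +1.6 kcal/mol to +2.2 kcal/mol in four cases of five, with +2.0 kcal/mol as its median; the step told here lies over that range. With only the electronic barrier of a further step in hand: add 2.0 kcal/mol, keep 0.4 kcal/mol as margin; at least four of five counted steps lay inside. Tried on this step: 12.1 kcal/mol and 2.0 kcal/mol add up to 14.1 kcal/mol; the calculation gives 14.4 kcal/mol: 0.3 kcal/mol off, inside the margin; the margin is the greater distance from the median to an end of the range, so a step past the end nearer the median may still fall inside it.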